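The bonds to be made and broken can be read off the labelled atoms of the reaction as drawn: `Brc1ccc([C:5]#[N+:4][S-:3])cc1.CS[CH:2]=[CH2:6]>>CS[C@@H:2]1[C:5](c2ccc(Br)cc2)=[N:4][S:3][CH2:6]1`. As drawn, from left to right, this step is a 1,3-dipolar cycloaddition of a nitrile sulfide to an alkene. Two bonds have to be made, C5-C2 and S3-C6. C5-N4 is a triple bond in the nitrile sulfide and a double bond in the product, and C2-C6 drops to a single bond. In the nitrile sulfide, C5 carries a phenyl ring with bromine para to it, N4 bears the formal positive charge and S3 the formal negative charge. The product carries no formal charge on either atom. The alkene is methyl vinyl sulfide: C2 carries the methylthio group and one hydrogen, and C6 is the methylene end with two hydrogens. The product is a five-membered ring made of C2, C5, N4, S3 and C6. C2 is a stereocentre in that ring, drawn as one configuration. The zero of every barrier is the separated molecules; no structure was relaxed in a solvent model: each such model acts on the gas-phase geometries as they are; all barriers rest on electronic energies from B3LYP-D3(BJ)/def2-SVP. This step's barrier stands at 5.7 kcal/mol in the gas phase and at 7.6 kcal/mol in a conductor-like polarizable continuum model of toluene; the shift with the change of medium is +1.9 kcal/mol. Among the steps counted for the class, 570 in all, the shift of the barrier has +1.4 kcal/mol as its median and +0.9 kcal/mol to +2.3 kcal/mol as the span of eight in ten; this step belongs to those counted and lies within that span. If a further step of this class is in question, the class's rule gives that step's barrier in the conductor-like model of toluene as the one in the gas phase plus 1.4 kcal/mol, plus or minus 0.9 kcal/mol (so far does the span reach from its median); such a margin leaves the continuum model's own error aside; more than half of the median shift is margin here (0.9 kcal/mol of 1.4 kcal/mol): the direction carries to a further step, the size much less so. For the step at hand, 5.7 kcal/mol plus 1.4 kcal/mol gives 7.1 kcal/mol, while the conductor-like model of toluene gives 7.6 kcal/mol; the gap, 0.5 kcal/mol, lies inside the margin; with nothing added the gap would be 1.9 kcal/mol.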